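The ethyl member: `CC[C@]1(C)C[C@@H:4]2[CH:8]=[N:7][C@@:1]1(C(=O)OC)[N:6]=[N:5]2>>CC[C@]1(C)C[CH:4]=[CH:8][N:7]=[C:1]1C(=O)OC.[N:5]#[N:6]`

The acetyl member: `COC(=O)[C@:1]12[C@](C)(C(C)=O)C[C@H:4]([CH:8]=[N:7]1)[N:5]=[N:6]2>>COC(=O)[C:1]1=[N:7][CH:8]=[CH:4]C[C@@]1(C)C(C)=O.[N:5]#[N:6]`

Read from left to right, both reactions drawn here are of one class: each is a retro-Diels-Alder loss of dinitrogen from the bridged adduct of an azine and an alkene or allene.

The single change: the ethyl member carries an ethyl group at the spot where the acetyl member carries an acetyl group, and the rest of the skeleton is the same. Note for later: that group stands on the unlabelled ring carbon bonded to C1, and a methyl group shares this carbon with it. It is next to a reacting atom, then, and the carbon that bears it keeps all four of its bonds as drawn.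

Each reactant is a bridged bicycle with C1 and C4 as bridgeheads and three two-atom bridges between them: N6 and N5, joined by a double bond; N7 and C8, also joined by a double bond; and the substituted carbon plus a methylene carbon. C1 also bears the methyl ester group, and C4 bears one hydrogen.

The bond changes are the same in both members. C1-N6 breaks and N5-C4 breaks, and no new bond forms between atoms that were apart. N6-N5 rises to a triple bond and leaves as dinitrogen. In the remaining ring, C1-N7 rises to a double bond, C4-C8 rises to a double bond, and C8-N7 drops to a single bond.

The products of each reaction are dinitrogen and a single six-membered ring with one ring nitrogen. The ester stays on C1, and the ethyl or acetyl group stays on its carbon.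

The energies at both levels rest on the geometries optimised at B3LYP-D3(BJ)/def2-SVP; the barriers are given in electronic energy, in the gas phase; two barriers that lie 1.0 kcal/mol or less apart count as too close to call; either member's barrier starts from the reactant at its lowest located minimum. The ethyl member's barrier stands at 5.4 kcal/mol and the acetyl member's at 6.4 kcal/mol at B3LYP-D3(BJ)/def2-SVP; with 1.0 kcal/mol between the two, the barriers are too close to call. The ethyl member comes to a barrier of 8.8 kcal/mol at ωB97M-V/def2-TZVP, the acetyl member to one of 10.4 kcal/mol, a gap of 1.6 kcal/mol with the ethyl member as the lower. The ethyl member's barrier moves by +3.4 kcal/mol from B3LYP-D3(BJ)/def2-SVP to ωB97M-V/def2-TZVP, the acetyl member's by +4.0 kcal/mol: the gap (the acetyl member's barrier less the ethyl member's) goes from +1.0 kcal/mol to +1.6 kcal/mol and so moves by 0.6 kcal/mol. Among 416 counted pairs that 385 reactions of the class form, a barrier's move has a median size of 3.4 kcal/mol, a gap's move one of 0.2 kcal/mol, and eight of ten gaps move by no more than 0.4 kcal/mol; of the 71 pairs with a called gap at B3LYP-D3(BJ)/def2-SVP the order is the same at ωB97M-V/def2-TZVP for 56, the other way round for none and too close to call for 15; this pair is one of those counted. As for a further pair of this class, the gap at B3LYP-D3(BJ)/def2-SVP carries over to ωB97M-V/def2-TZVP as it is, within 0.4 kcal/mol in eight cases of ten; a single barrier is another matter: its median move, 3.4 kcal/mol, is at least twice the gap's, 0.2 kcal/mol; these numbers leave aside how near either level comes to the truth. This pair's gap moves by 0.6 kcal/mol, beyond the allowance of 0.4 kcal/mol; the order of the two is too close to call at B3LYP-D3(BJ)/def2-SVP and called at ωB97M-V/def2-TZVP, with the ethyl member the lower.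

How often such an estimate holds was counted on some computed cases of the class; for further cases it may hold less often.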